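`[H]/N=[C:4](/[C:6](C)=[N:2]\C)[NH:5]N`

N5-N2 has to form and N5-C4 has to break in `[H]/N=[C:4](/[C:6](C)=[N:2]\C)[NH:5]N>>C[N:2]([C:6](C)=[C:4]=N)[NH:5]N`. This step is classed by the bonds that change in it: a nitrogen-nitrogen bond forms, a carbon-nitrogen bond breaks, a carbon-carbon single bond becomes a double bond and a carbon-nitrogen double bond becomes a single bond; the other members are steps that start from one molecule, taken from a public data set and computed anew, that share this pattern. For the class it counts which bonds change and which of them share an atom, nothing else in the molecule; no member has more than 9 non-hydrogen atoms. The reactant `[H]/N=[C:4](/[C:6](C)=[N:2]\C)[NH:5]N` has a backbone of two joined carbons, C4 and C6, each carrying a carbon-nitrogen double bond. C4 bears an imine nitrogen with one hydrogen, and its third neighbour is N5, which carries one hydrogen and an amino group. C6 bears a methyl group and is doubly bonded to N2, which carries a methyl group of its own. N5 and N2 are linked through C4 and C6 by a path of three bonds. In the step, the hydrazino group changes its point of attachment from C4 to N2. C4-C6 rises to a double bond and C6-N2 drops to a single bond. At the saddle point, N5, C4, C6 and N2 form a ring of four atoms. The product `C[N:2]([C:6](C)=[C:4]=N)[NH:5]N` is a ketenimine: C4 now has double bonds to C6 and to its imine nitrogen and no other neighbour, and N2 bears its methyl group, C6 and N5, in a new chain of three nitrogens. The two barriers told here count from the minimum at the reactant end of the path; in this class one molecule passes through the saddle point; all at B3LYP-D3(BJ)/def2-SVP in the gas phase, the geometries and harmonic frequencies too. Vibrations keep half a quantum each even at absolute zero: the zero-point energy; its change on the way to the saddle point goes into the barrier. This step's barrier is 84.3 kcal/mol in electronic energy and 82.5 kcal/mol with zero-point energy: a correction of -1.8 kcal/mol. 56 steps counted for the class: a median correction of -2.1 kcal/mol, four in five between -2.8 kcal/mol and -1.5 kcal/mol; this step's correction lies inside that range. A margin of 0.7 kcal/mol around the electronic barrier less 2.1 kcal/mol took in at least four in five of these steps: keep it for a further step. Here: 84.3 kcal/mol less 2.1 kcal/mol leaves 82.2 kcal/mol, against 82.5 kcal/mol computed: 0.3 kcal/mol apart, inside the margin.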